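`C[Si](C)(C)C[C:3](=O)[O:8]/[CH:7]=[CH:4]\[CH:5]=[N:9]\C`

Which bonds change in this step, and what stands at the atoms where they change?

A trimethylsilylmethyl group and a carbonyl oxygen stand on the acyl carbon C3, and a methyl group stands on N9, in the labelled reaction `C[Si](C)(C)C[C:3](=O)[O:8]/[CH:7]=[CH:4]\[CH:5]=[N:9]\C>>C[Si](C)(C)C[C:3](=O)[N:9](C)/[CH:5]=[CH:4]\[CH:7]=[O:8]`.

The step drawn here, read from left to right, is a 1,5-shift of an acyl group from oxygen to nitrogen.

On the left stands `C/[N:9]=[CH:5]/[CH:4]=[CH:7]\[O:8][C:3](=O)C[Si](C)(C)C`, a neutral ester of trimethylsilylacetic acid in which the oxygen O8 joins C3 to an alkene carbon, C7. A chain of five atoms runs through this molecule: O8, C7, C4, C5, N9. Along that chain, C4-C7 and N9-C5 are drawn as double bonds, and C5-C4 is drawn as a single bond. The end of the chain is an imine nitrogen, N9, bonded to two carbons.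

On the right stands `C[N:9](/[CH:5]=[CH:4]\[CH:7]=[O:8])[C:3](=O)C[Si](C)(C)C`, a neutral tertiary amide of the same acid, and one molecule stands on each side of the arrow. N9-C3 forms, and this new bond makes N9 a nitrogen with three carbons on it. O8-C3 breaks, which leaves O8 bonded to C7 alone, as the oxygen of an aldehyde.

C5-C4 rises to a double bond, and C7-O8 rises to a double bond. N9-C5 drops to a single bond, and C4-C7 drops to a single bond. C5 is drawn cis to O8 across the alkene of the reactant, and C7 is drawn cis to N9 across the alkene of the product.

The two reaction energies told here are taken between the reactant and the product, each at its lowest located minimum, as the product side's energy less the reactant side's; a single level serves throughout, B3LYP-D3(BJ)/def2-SVP in the gas phase, for geometries and harmonic frequencies too; the class is one in which one molecule becomes another; free energies are for ideal gases at 298.15 K, each species at 1 atm. A correction of +1.8 kcal/mol leads from this step's reaction energy of -6.1 kcal/mol in electronic energy to -4.3 kcal/mol in free energy. By itself the entropy term is +0.9 kcal/mol: no molecule is gained or lost, so little free motion is traded for vibration or back; the rest of the correction, +0.9 kcal/mol, is zero-point energy and thermal enthalpy. For the 14,077 computed steps of whatever class in which one molecule becomes another, the largest with 26 non-hydrogen atoms, the middle one of the corrections is 0.0 kcal/mol; four in five stay between -1.7 kcal/mol and +2.8 kcal/mol; without a class to go by, the estimate is the electronic reaction energy itself, give or take 2.8 kcal/mol. +1.4 kcal/mol is the median correction of 156 counted steps of this one class; four in five of them lie from +0.5 kcal/mol to +2.4 kcal/mol; this step lies inside that range. For a further step of the class: add 1.4 kcal/mol to its electronic reaction energy to obtain the one in free energy; margin 1.0 kcal/mol, that range's farthest reach from its median; it is the correction's spread that the margin measures: how accurate the reaction energy is at this level is another matter. This step by the coarser rule: -6.1 kcal/mol unchanged, against -4.3 kcal/mol from the calculation, a gap of 1.8 kcal/mol, inside that rule's margin of 2.8 kcal/mol. By the class's rule the estimate is -6.1 kcal/mol plus 1.4 kcal/mol, or -4.7 kcal/mol: a gap of 0.4 kcal/mol to the computed -4.3 kcal/mol, inside that rule's margin of 1.0 kcal/mol; of the two the class's rule lands nearer.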